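`[H]/N=[CH:5]/[NH:1][C:6](=O)[NH2:9]`

The case is an open chain in which every reacting atom can be read from the drawing. C5 carries the hydrogen H5 and a doubly bonded imine nitrogen, and a single bond joins it to N1. N1 is joined in turn to the carbonyl carbon C6, which also bears the amino nitrogen N9, and one of the hydrogens on N9 is H9. H5 and H9 thus sit on the atoms at the two ends of the chain C5, N1, C6, N9. The reaction as drawn is `[H]/N=[CH:5]/[NH:1][C:6](=O)[NH2:9]>>[H][H].O=[C:6]=[NH:9].N=[C:5]=[NH:1]`.

One molecule gives three. Comparing the two sides, H9-H5 forms, while C5-H5, N9-H9 and C6-N1 break. N1-C5 rises to a double bond, and so does N9-C6. The two hydrogens leave as one molecule. C5 ends up between two nitrogens, each doubly bonded to it: the imine nitrogen and N1. C6 ends up doubly bonded to its oxygen and to N9. N1 and N9 each keep one hydrogen, and the imine nitrogen keeps its own. At the transition state the reacting atoms form a ring of six atoms: H9, H5, C5, N1, C6 and N9.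

What the drawing leaves open can be put as three questions. Where on the path does the transition state lie? How high is it? And do the bonds to hydrogen and C6-N1 change together, or one after the other?

For what follows, energies are given in electronic energy at B3LYP-D3(BJ)/def2-SVP in the gas phase, unless something else is named, and a barrier is counted from the minimum at the reactant end of the path. Bond orders are Wiberg bond orders in the IAO basis.

Near the start of the stretch, the things to look at are the gap between H9 and H5 and the three bonds that must break. In the calculation, at 2% of the stretch of the path in which the bonds change the electronic energy at B3LYP-D3(BJ)/def2-SVP in the gas phase is 26.0 kcal/mol above the minimum at the reactant end of the path, with H9-H5 at 1.54 Å (bond order 0.03), C5-H5 at 1.17 Å (0.87), C6-N1 at 1.51 Å (0.95), N9-H9 at 1.02 Å (0.87).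

The next place to look is the top of the profile. The transition state lies at 36% of the stretch of the path in which the bonds change, and judged by how far the bond changes have come, the transition state is late. The climb to this saddle point comes out as a barrier of 86.5 kcal/mol in electronic energy above the minimum at the reactant end of the path at B3LYP-D3(BJ)/def2-SVP in the gas phase. Beside it stands a barrier of 92.7 kcal/mol in electronic energy above the minimum at the reactant end of the path at ωB97M-V/def2-TZVP//B3LYP-D3(BJ)/def2-SVP in the gas phase.

That leaves the sequence of the bond changes, and here the link between N1 and C6 is the one to compare with the other three. As for that sequence, along the path C5-H5 changes before C6-N1, along the path N9-H9 changes before C6-N1, and along the path C6-N1 lags behind H9-H5. For the link between N1 and C6 itself, C6-N1 is half changed at 53% of the stretch of the path in which the bonds change.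

Beyond the saddle point, the same four bonds remain the ones to watch, with the chain now parting at N1 and C6. Next along the path, at 50% of the stretch of the path in which the bonds change the electronic energy at B3LYP-D3(BJ)/def2-SVP in the gas phase is 82.1 kcal/mol above the minimum at the reactant end of the path, with H9-H5 at 0.80 Å (bond order 0.84), C5-H5 at 2.22 Å (0.04), C6-N1 at 1.67 Å (0.56), N9-H9 at 1.79 Å (0.12).

At 50% of that stretch the path is not yet at its end: the energy there lies 33.3 kcal/mol above the minimum at the product end of the path. The step as a whole carries a 48.8 kcal/mol reaction energy in electronic energy between the minima at the two ends of the path at B3LYP-D3(BJ)/def2-SVP in the gas phase.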